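What does "the barrier" of the step `CC(C)c1ccc(Nc2nnc(-c3cccc4c[n:9]ccc34)c3ccccc23)cc1.[CH3:3][Br:6]>>CC(C)c1ccc(Nc2nnc(-c3cccc4c[n+:9]([CH3:3])ccc34)c3ccccc23)cc1.[Br-:6]` mean, when one saddle point can be quoted as several correct numbers? N9-C3 forms and C3-Br6 breaks. As drawn, from left to right, this step is a displacement of halide from an alkyl halide by the ring nitrogen of a pyridine-type heteroarene. In the substrate N9 is a ring atom bonded to two ring carbons, and of all the nitrogens of that molecule it is the only one whose bonds change. C3 is the methyl carbon of the bromomethane, with three hydrogens and Br6 on it. In the product N9 has three bonds to carbon and a formal positive charge, and Br6 stands alone as bromide. Two neutral reactants thus give a cation and an anion. Two questions are open. Which kind of energy is quoted? From which zero is it counted?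

For all that comes next, the level is OrbMol v2 in the gas phase, the energies are given in electronic energy and a barrier is counted from the separated molecules, unless something else is named. No DFT was run here: OrbMol v2 is a neural network potential fitted to ωB97M-V/def2-TZVPD data; only one starting conformer was followed.

Take the bare electronic energy of the structures. The step has a 25.9 kcal/mol barrier in electronic energy above the separated molecules. What is the count once free energy replaces electronic energy? The step then has a 38.0 kcal/mol barrier in free energy (low modes after Grimme, 1 atm) above the separated molecules. Set beside the electronic figure, the barrier, counted from the separated molecules, rises by 12.1 kcal/mol when free energy (low modes after Grimme, 1 atm) takes the place of electronic energy. A free energy also carries a standard state. The standard state of a free energy for dissolved species is the reference concentration at which every species is taken to stand. On the molar standard state the step has a 36.1 kcal/mol barrier in free energy (low modes after Grimme, 1 M) above the separated molecules. Set beside the electronic figure again, the barrier, counted from the separated molecules, rises by 10.2 kcal/mol when free energy (low modes after Grimme, 1 M) takes the place of electronic energy.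

From where is the barrier counted? The two partners offer two zeros: the separated molecules, and the pair that they form in contact. On the second zero the step has a 28.4 kcal/mol barrier in electronic energy above the complex of the two partners. Counted from the complex of the two partners the barrier in electronic energy is 2.5 kcal/mol higher than counted from the separated molecules. In free energy the same zero gives a 31.4 kcal/mol barrier in free energy (low modes after Grimme, 1 atm) above the complex of the two partners.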